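In `C(=O)(C)N(c1c(ccc([c:3]1)NC(/C=C/c1ccccc1)=O)O)C[CH:2]=[CH2:5]>>c1ccc(cc1)/C=C/C(Nc1ccc(c2N(C(=O)C)C[CH:2][CH2:5][c:3]12)O)=O`, the bond to be made is C5-C3, and no bond is drawn as breaking. C5 is the methylene carbon at the tip of the allyl group, and C3 is the ring carbon that carries the radical in the reactant. The C5-C2 double bond falls to a single bond, and the radical centre in the product is C2.

The drawing shows a closure of a six-membered ring by an aryl radical at an allyl group.

What stands around the reacting atoms? The allyl group hangs on a nitrogen that also bears the acetyl group, and that nitrogen sits on a ring carbon next to C3. The other ring neighbour of C3 carries an amide group, whose chain ends in a phenyl group. The hydroxyl group stands on the ring carbon on the other side of the nitrogen-bearing carbon.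

How far apart are C5 and C3 in the transition structure, and how long is C5-C2 there? The calculated structure has C5-C3 measuring 2.34 Å at the transition state and a C5-C2 distance of 1.35 Å at the saddle.

And on either side of that picture? The two minima show C5-C2 at 1.32 Å in the path's first minimum and a C5-C2 distance of 1.49 Å at the end of the path. The closed ring has C5-C3 at 1.51 Å at the product end.

Turning to energy, gas-phase electronic energy is meant, counted from the reactant-side minimum. Geometries and energies are those of OrbMol v2 (a neural network potential).

How high is the climb to this transition state? The computation returns a barrier that comes to 3.9 kcal/mol. The path began from one initial conformer.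

And where does the step finish? The ring closure comes out with a -37.8 kcal/mol reaction energy between the path's two minima. The potential approximates ωB97M-V/def2-TZVPD.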